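What could a forecaster see here, and what was hidden? On view were the two drawn structures, `C[c:6]1o[cH:8][c:9](N)[c:3]1N` and `C[C:6]12O[CH:8]1[C:9](N)=[C:3]2N`, the bonds that change, and the method. Hidden was every number. The drawn reactant is a five-membered ring of four carbons and one oxygen, with a methyl group on C6, a hydrogen on C8 and amino groups on C3 and C9. C6 and C8 are the two carbons joined to the ring oxygen. In the product C6-C8 forms, so a three-membered ring of C6, C8 and oxygen shares that new bond with a four-membered ring of C6, C3, C9 and C8. No atom leaves the molecule.

From these drawings the forecaster reasoned that the reactant would give up the delocalisation of its ring. It reasoned that the two amino groups should add to what is given up. The forecaster thought that the product would pay for two small fused rings. In the forecaster's view the amino groups on the remaining double bond could help only slightly, and the methyl group on C6 was thought to help as slightly. The forecaster concluded that the step should cost a great deal of energy. The forecaster inferred that the transition state would then look like the product, with the new bond expected to be largely made. The C6-C8 separation was expected to lie between the gap across the reactant ring and the final bond length.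

What has to be known before a barrier means anything? The convention: unless something else is named, an energy here is an electronic energy at B3LYP-D3(BJ)/def2-SVP in the gas phase, and a barrier is counted from the minimum at the reactant end of the path. How does the height depend on the method? Two other functionals, applied to the same geometries, yield a barrier of 90.6 kcal/mol in electronic energy above the minimum at the reactant end of the path at ωB97M-V/def2-TZVP//B3LYP-D3(BJ)/def2-SVP in the gas phase and a barrier of 92.1 kcal/mol in electronic energy above the minimum at the reactant end of the path at M06-2X/def2-TZVP//B3LYP-D3(BJ)/def2-SVP in the gas phase. The geometry's own method has a barrier of 93.2 kcal/mol in electronic energy above the minimum at the reactant end of the path at B3LYP-D3(BJ)/def2-SVP in the gas phase. On the height of the climb: the blind forecast of 64.0 kcal/mol for the barrier in electronic energy above the minimum at the reactant end of the path at B3LYP-D3(BJ)/def2-SVP in the gas phase was 29.2 kcal/mol too low. Where does the path end? The product lies at a reaction energy of 61.7 kcal/mol in electronic energy between the minima at the two ends of the path at B3LYP-D3(BJ)/def2-SVP in the gas phase. As for the course in between, the path has a single stage.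

How close have the two carbons come at the saddle point? The optimised structure shows a C6-C8 distance of 1.95 Å at the transition state, against a C6-C8 distance of 1.46 Å at the product end of the path. The blind forecast of 1.90 Å for C6-C8 at the transition state was 0.05 Å too short, which counts as a hit.

A distance alone does not say how much bond there is, and a definition is needed: by bond order is meant the Wiberg bond order in the IAO basis, by charge the IAO charge. The analysis then finds C6-C8 with a bond order of 0.49 at the transition state. Around the four-membered ring it finds C6-C3 with a bond order of 1.04, C3-C9 with a bond order of 1.52 and C9-C8 with a bond order of 0.98. What happens to the charge on the two carbons that join? C6 carries 0.12 e on C6 at the reactant end of the path and 0.32 e on C6 at the transition state. C8 carries -0.07 e on C8 at the reactant end of the path and -0.25 e on C8 at the transition state. How far along is the new bond, counted against its final value? By that count C6-C8 has covered 44% of the way to its product bond order. Concerning the place of the saddle point on the path, the blind forecast that the transition state would be late does not hold: the saddle point is central.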